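`N/[N:9]=[C:5](\O)[N:2]=[CH2:3]`

Look with me at the ring of four atoms in which everything happens at the saddle point: N9, C5, N2 and C3. You begin with the open chain `N/[N:9]=[C:5](\O)[N:2]=[CH2:3]`. Read it along the chain. The methylene carbon C3 is doubly bonded to N2, N2 is singly bonded to C5, and C5 is doubly bonded to N9. C5 also carries the hydroxyl group, and N9 carries the amino group.

What has to happen to reach `N[N:9]1[CH2:3][N:2]=[C:5]1O`? The two ends of the chain meet: C3-N9 forms. Inside the chain the double bonds shift by one place. C3-N2 drops to a single bond, C5-N2 rises to a double bond, and C5-N9 drops to a single bond. One bond forms and none breaks.

Where do the geometries come from? The saddle point and the minima on both sides were optimised at B3LYP-D3(BJ)/def2-SVP in the gas phase, and every other level is a single point on those structures.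

Two questions are open. How high is the climb to this saddle point? And how far does the number differ from one level to another? A convention comes before any energy: unless something else is named, an energy here is an electronic energy at B3LYP-D3(BJ)/def2-SVP in the gas phase, and a barrier is counted from the minimum at the reactant end of the path.

Now the barriers, with the two levels that share a name ahead of the remaining one: on the geometries optimised at B3LYP-D3(BJ)/def2-SVP, the saddle point's and those of the minima on both sides, the barrier in electronic energy above the minimum at the reactant end of the path in the gas phase comes to 32.3 kcal/mol at B3LYP-D3(BJ)/def2-SVP, 32.2 kcal/mol at B3LYP/def2-SVP and 33.7 kcal/mol at M06-2X/def2-TZVP.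

You will want the reaction energies as well. At the geometry's own level the ring closure has a reaction energy of 15.6 kcal/mol in electronic energy between the minima at the two ends of the path at B3LYP-D3(BJ)/def2-SVP in the gas phase. With the dispersion term left out, the computed value is a reaction energy of 15.6 kcal/mol in electronic energy between the minima at the two ends of the path at B3LYP/def2-SVP//B3LYP-D3(BJ)/def2-SVP in the gas phase. The remaining level yields a reaction energy of 12.1 kcal/mol in electronic energy between the minima at the two ends of the path at M06-2X/def2-TZVP//B3LYP-D3(BJ)/def2-SVP in the gas phase.

Then the shifts. What does the dispersion term do here? The answer is that at B3LYP-D3(BJ)/def2-SVP, in electronic energy, the D3(BJ) dispersion term moves the barrier, counted from the minimum at the reactant end of the path, by 0.1 kcal/mol, which counts as about the same. And the change of level? In the calculation, going from B3LYP-D3(BJ)/def2-SVP to M06-2X/def2-TZVP//B3LYP-D3(BJ)/def2-SVP, in electronic energy in the gas phase, raises the barrier, counted from the minimum at the reactant end of the path, by 1.4 kcal/mol.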